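Which bonds have to be made and broken in `C[C:8]1=[C:9](C=O)[C@H:6]2[O:2][C:5](=O)[C@:3]1(Cl)[CH:4]=[CH:10]2>>O=[C:5]=[O:2].C[c:8]1[c:3](Cl)[cH:4][cH:10][cH:6][c:9]1C=O`? As drawn, from left to right, this step is a retro-Diels-Alder loss of carbon dioxide from the bicyclic adduct of a 2-pyrone and an alkyne. Two bonds break, C3-C5 and C6-O2, and no pair of atoms unbonded in the reactant ends up bonded.

What stands at these atoms in the reactant? It is a bicycle with two bridgehead carbons, C3 and C6, linked by three bridges. C3 carries chlorine and C6 a hydrogen. The lactone bridge is C5, with its carbonyl oxygen, and the ring oxygen O2; C5 is bonded to C3, and O2 to C6. The second bridge is the double bond C4-C10, with a hydrogen on each carbon, C4 joined to C3 and C10 joined to C6. The third is the double bond C8-C9, where C8 is joined to C3 and bears a methyl group, and C9 is joined to C6 and bears a formyl group.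

What is new in the products? Carbon dioxide is C5 with its two oxygens, and O2-C5 rises to a double bond. The six carbons C3, C4, C10, C6, C9 and C8 now make a benzene ring: C3-C4, C3-C8, C10-C6 and C6-C9 gain double-bond character, and C4-C10 and C8-C9, drawn double in the reactant, become ring bonds of the same kind.

Both barriers are electronic energies in the gas phase, counted from the reactant at its lowest located minimum, on geometries from B3LYP-D3(BJ)/def2-SVP. Between B3LYP-D3(BJ)/def2-SVP and ωB97M-V/def2-TZVP this step's barrier moves by +5.1 kcal/mol: from 14.9 kcal/mol to 20.0 kcal/mol. Its class, 357 steps computed alike, has a median of +4.8 kcal/mol for that change, with eight of ten from +4.3 kcal/mol to +5.3 kcal/mol: this step lies inside that span. Take the barrier at B3LYP-D3(BJ)/def2-SVP of a next step computed alike and add the median of its class; the barrier at ωB97M-V/def2-TZVP should lie within 0.5 kcal/mol of that: eight of ten or more of the counted steps lay inside. This step's own barriers, 14.9 kcal/mol at B3LYP-D3(BJ)/def2-SVP and 20.0 kcal/mol at ωB97M-V/def2-TZVP, differ by 5.1 kcal/mol; with the median added the sum reads 19.7 kcal/mol and misses by 0.3 kcal/mol: within the allowance. The 357 steps counted do not include this step.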